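Start with what the forecaster could see, and what was hidden from it. It had the two drawn molecules, the list of bonds that change, and the method that would be used. It had no energy, no length and no bond order. You are in the same position for the next minute, so look at the drawings with me.

Who are the two players? Here partner A is `[O-:8][N+:3]#[C:5]Br`, which bears N3, C5 and O8, and partner B is `CC(=O)/[CH:6]=[CH:4]/Cl`, which bears C4 and C6. In partner A the atoms C5, N3 and O8 stand in a row, with a bromine atom on C5, a formal positive charge on N3 and a formal negative charge on O8. In partner B the carbon C6 bears the acetyl group and C4 bears the chlorine atom. What has to happen? C5-C6 forms and O8-C4 forms, and a five-membered ring with one nitrogen and one oxygen atom is the product, `CC(=O)[C@H]1C(Br)=NO[C@@H]1Cl`.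

Now the reasoning from the drawings alone. The forecaster reasoned that both partners are activated by their substituents, and it expected the ring closure to release a good deal of energy. The barrier should therefore stay low when counted from the weakly bound pair. The forecaster argued that the filled frontier orbital of partner A would work mainly with the empty one of partner B. The bond at the carbon end was expected to be the tighter of the two at the saddle point, and the bond at the oxygen end was expected to stay the longer one. The forecaster thought that an energy-releasing reaction of two activated partners should meet its saddle point early, with both new contacts still long.

What does the optimised saddle point look like? Its reacting atoms form a ring of five, and at the carbon end it shows a C5-C6 distance of 2.25 Å at the transition state. On that carbon-carbon contact, the forecast of 2.15 Å for C5-C6 came out 0.10 Å too short, which counts as a hit. Turn to the oxygen end, where the same structure has an O8-C4 distance of 2.29 Å. The forecast of 2.40 Å for O8-C4 came out 0.11 Å too long, which counts as a hit.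

How far have the new bonds come? A word on terms is needed here: by bond order is meant the Wiberg bond order in the IAO basis, by charge the IAO charge, at B3LYP-D3(BJ)/def2-SVP. With that settled, the two forming bonds have made 25% of their change in bond order on average at the transition state. As for where the saddle point lies on the path, the blind forecast that the transition state would be early holds: the saddle point is early.

And how high is the climb? The convention comes in now: energies are given in electronic energy at ωB97M-V/def2-TZVP//B3LYP-D3(BJ)/def2-SVP in the gas phase, unless something else is named, and a barrier is counted from the complex of the two partners. The calculation finds a barrier in electronic energy above the complex of the two partners at ωB97M-V/def2-TZVP//B3LYP-D3(BJ)/def2-SVP in the gas phase that comes to 15.4 kcal/mol. Set against this number, the blind forecast of 13.0 kcal/mol for the barrier in electronic energy above the complex of the two partners at ωB97M-V/def2-TZVP//B3LYP-D3(BJ)/def2-SVP in the gas phase came out 2.4 kcal/mol too low.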